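`N#CC[N:5]=[N+:8]=[N-:6].C[C:4]#[C:3]c1ccc(Cl)cc1`

Right, let us read this case from the structures, and I want you to start with the groups on the reacting atoms. In the azide, N5 carries a methylene group, and that methylene carries a cyano group. N8 is the central nitrogen, with the formal positive charge, and N6 is the terminal nitrogen, with the formal negative charge. In the alkyne, C4 carries a methyl group, and C3 carries a phenyl ring with a chlorine at the para position. Here is the reaction as drawn: `N#CC[N:5]=[N+:8]=[N-:6].C[C:4]#[C:3]c1ccc(Cl)cc1>>C[c:4]1[n:5](CC#N)[n:8][n:6][c:3]1-c1ccc(Cl)cc1`. As drawn, from left to right, this step is a 1,3-dipolar cycloaddition of an azide to an alkyne.

Now read the labels across the arrow. What do you find? Two bonds form, N5-C4 and N6-C3. The product as drawn holds a five-membered ring of three nitrogens and two carbons. Every atom of both partners stays in the product. Which groups does the new ring carry? You will find the methyl group on C4, the chlorinated phenyl ring on C3, and the methylene with its cyano group on N5. C4-C3 is a triple bond on the left of the arrow and a ring bond on the right.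

Let us walk along the path, and you need two conventions for that. The level is B3LYP-D3(BJ)/def2-SVP in the gas phase, the energies are given in electronic energy and a barrier is counted from the complex of the two partners, unless something else is named. By bond order is meant the Wiberg bond order in the IAO basis, by charge the IAO charge.

Put your eye on N5 and C4, and on N6 and C3. In the calculation, at 3% of the stretch of the path in which the bonds change, the electronic energy at B3LYP-D3(BJ)/def2-SVP in the gas phase is 17.0 kcal/mol above the complex of the two partners, with N5-C4 at 2.48 Å (bond order 0.07), N6-C3 at 2.52 Å (0.07).

Where does the transition state lie? The transition state is reached at 28% of the stretch of the path in which the bonds change. And how high is it? The computed climb comes out as a 22.1 kcal/mol barrier at B3LYP-D3(BJ)/def2-SVP in the gas phase, in electronic energy, above the complex of the two partners. Beside it stands a 25.6 kcal/mol barrier at ωB97M-V/def2-TZVP//B3LYP-D3(BJ)/def2-SVP in the gas phase, in electronic energy, above the complex of the two partners. How far have the two forming bonds come at that saddle point? Early or late is judged here by the bond orders: on average the two forming bonds have come 21% of their way at the transition state (early under 40%, late over 60%), which makes it early; the place on the way, in per cent of the stretch, is a second measure. The path has a single stage.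

Now look once more at N5-C4 and N6-C3 on the computed path: at 77% of the stretch of the path in which the bonds change, the electronic energy at B3LYP-D3(BJ)/def2-SVP in the gas phase is 17.3 kcal/mol below the complex of the two partners, with N5-C4 at 1.70 Å (bond order 0.89), N6-C3 at 1.62 Å (0.97). At 77% of that stretch the path is not yet at its end: the energy there lies 48.3 kcal/mol above the minimum at the product end of the path. The calculation gives a -65.6 kcal/mol reaction energy at B3LYP-D3(BJ)/def2-SVP in the gas phase, in electronic energy, between the minima at the two ends of the path.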